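Let us put two reactions on the board and read them slowly: `Oc1c[nH:2][cH:13][cH:5]1>>OC1=C[NH2+:2][C-:13]=[CH:5]1` is the first reaction and `N[c:12]1[n:6][cH:8][cH:1][cH:4][n:7]1>>N[C:12]12[N:6]=[CH:8][CH:1]1[CH:4]=[N:7]2` is the second reaction.

We take the first reaction whole. What goes in is `Oc1c[nH:2][cH:13][cH:5]1`, one molecule with one ring. The ring has five members, four carbons and one nitrogen, and a hydroxyl group stands on one of the carbons. The nitrogen is N2, and it bears a hydrogen of its own. N2 has two carbon neighbours in the ring: one is joined directly to the carbon with the hydroxyl group, the other is C13. C13 bears H13 and is joined to C5, and C5 in turn is joined to the hydroxyl-bearing carbon. What changes? H13 changes its seat. C13-H13 breaks and N2-H13 forms, and the two atoms between which the hydrogen moves are themselves bonded to each other. In the ring, N2-C13 drops to a single bond and C13-C5 rises to a double bond. What comes out is `OC1=C[NH2+:2][C-:13]=[CH:5]1`. N2 now carries two hydrogens and a formal positive charge, while C13 is left bare of hydrogen and carries a formal negative charge. Nothing leaves and nothing joins; the hydroxyl group is untouched. At the transition state N2, C13 and H13 form a ring of three atoms, and the remaining labelled atom, C5, stands outside it. How high is the climb to that point, and what does each kind of energy make of it?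

Each barrier is counted from the minimum at the reactant end of the path; all stand at ωB97M-V/def2-TZVP on geometries from B3LYP-D3(BJ)/def2-SVP in the gas phase. Zero-point and thermal terms come from the frequencies at B3LYP-D3(BJ)/def2-SVP, at 298.15 K. The barrier of the first reaction, kind by kind, in kcal/mol: 84.4 (electronic energy), 81.1 (with zero-point energy), 80.9 (enthalpy), 81.3 (free energy, harmonic, 1 atm), 81.3 (free energy, low modes after Grimme, 1 M).

Now we turn to the second reaction. What goes in is `N[c:12]1[n:6][cH:8][cH:1][cH:4][n:7]1`, again one molecule with one ring. This ring has six members, four carbons and two nitrogens, and an amino group stands on one carbon. That carbon is C12, and it lies between the two ring nitrogens, N6 and N7. Going round from N6 we meet C8, then C1, then C4, each with one hydrogen, and then N7 closes the circuit back to C12. C1 is thus the ring atom opposite C12. What changes? One bond, C12-C1, forms right across the ring, and the list of bonds that break is empty. The rest is a reshuffling of the ring bonds. C8-C1 drops to a single bond, C1-C4 drops to a single bond, C12-N6 drops to a single bond, and C12-N7 drops to a single bond. N6-C8 rises to a double bond, and C4-N7 rises to a double bond. What comes out is `N[C:12]12[N:6]=[CH:8][CH:1]1[CH:4]=[N:7]2`. The single ring of six has become two rings of four that share the new bond. C12 still bears the amino group and C1 still bears its hydrogen, and every hydrogen sits where it sat at the start. What does the climb look like here, kind by kind?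

For the second reaction, in kcal/mol: 87.9 in electronic energy, 85.4 with zero-point energy, 85.2 as an enthalpy, 85.4 as a free energy (harmonic, 1 atm), 85.4 as a free energy (low modes after Grimme, 1 M).

Let us set the two drawings side by side. Both molecules are nitrogen-containing rings with one substituent that takes no part, a hydroxyl group in one case and an amino group in the other. Both products have the same atoms that went in. The rings differ in size and in the count of nitrogens. One product shows a pair of formal charges and keeps its single ring; the other shows none and has a second ring. One reaction trades a bond for a bond; the other only makes one. In the first reaction a hydrogen is among the atoms whose bonds form or break, in the second reaction none is; both start from one molecule and end as one.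

What happens on the way from the electronic energy to the next kind? In the calculation, adding zero-point energy moves the first reaction's barrier by -3.3 kcal/mol and the second reaction's by -2.5 kcal/mol: the first reaction's step is the lower by 0.8 kcal/mol. And the step that brings in the thermal free-energy terms? There, from enthalpy to free energy (harmonic, 1 atm) the first reaction's barrier shifts by +0.4 kcal/mol and the second's by +0.2 kcal/mol: the two steps are about the same.

Where does each zero-point step stand among computed reactions of its own sort? -3.3 kcal/mol is the first reaction's zero-point step; the 2,900 computed reactions from one molecule with a hydrogen among the atoms whose bonds form or break have a median of -3.7 kcal/mol, with the first tenth at -5.5 kcal/mol and the last at -2.6 kcal/mol: it lies between the two tenths. The second reaction's zero-point step, -2.5 kcal/mol, lies between the first and the last tenth of the 4,051 computed reactions from one molecule with no hydrogen among the atoms whose bonds form or break: median -1.8 kcal/mol, first and last tenth -3.3 kcal/mol and -0.8 kcal/mol.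

One change of convention is still open, the standard state. From 1 atm to 1 M neither free-energy barrier moves: in each reaction one species becomes one saddle point.

What, then, becomes of the gap between the two reactions along the whole walk? The computed answer: counted as the first reaction's barrier less the second's, the gap is -3.5 kcal/mol in electronic energy and -4.1 kcal/mol in free energy (low modes after Grimme, 1 M): it has moved by less than 1.0 kcal/mol. Seen against other such pairs, as in 81 of 100 pairs of this kind, the reaction with a hydrogen among the atoms whose bonds form or break has the lower zero-point step.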